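Take the drawing first, the way you plan a reaction on a notepad. The small partner, `[CH:8]#[N+:7][NH-:4]`, is a chain of three heavy atoms: C8 carries one hydrogen and a triple bond to N7, N7 carries the formal plus charge, and N4 at the far end carries one hydrogen and the formal minus charge. The other partner, `COc1cccc([C:9]#[C:1]C)c1`, has a carbon-carbon triple bond between C9 and C1: C9 bears a benzene ring with a methoxy group in the meta position, and C1 bears a methyl group. Neither carbon of that triple bond carries a hydrogen. The reaction as drawn is `[CH:8]#[N+:7][NH-:4].COc1cccc([C:9]#[C:1]C)c1>>COc1cccc(-[c:9]2[cH:8][n:7][nH:4][c:1]2C)c1`. The step drawn here, read from left to right, is a 1,3-dipolar cycloaddition of a nitrile imine to an alkyne.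

Two bonds must form, C8-C9 and N4-C1. The product holds a five-membered ring with two neighbouring nitrogens, and the methyl group and the benzene ring stand on neighbouring ring carbons. N4 keeps its hydrogen and sits next to C1, the carbon with the methyl group. C8 keeps its hydrogen and sits next to C9, the carbon with the benzene ring. N7 stands between C8 and N4 with no hydrogen on it. The connectivity is plain from the drawing; open are the height of the climb and the place of the transition state on the path.

Unless the sentence names something else, read every energy as electronic energy at B3LYP-D3(BJ)/def2-SVP in the gas phase and every barrier as measured from the complex of the two partners. Bond orders are Wiberg bond orders in the IAO basis and charges are IAO charges.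

Where does the transition state lie? 21% of the stretch of the path in which the bonds change lies before the transition state. Look there at C8-C9 and N4-C1: the point at 21% of the stretch of the path in which the bonds change has an electronic energy at B3LYP-D3(BJ)/def2-SVP in the gas phase of 15.3 kcal/mol above the complex of the two partners, with 2.30 Å for C8-C9 (bond order 0.23), 2.44 Å for N4-C1 (0.19).

How high is that climb? The climb comes out as a 15.3 kcal/mol barrier at B3LYP-D3(BJ)/def2-SVP in the gas phase, in electronic energy, above the complex of the two partners. Beside it stands a 15.9 kcal/mol barrier at ωB97M-V/def2-TZVP//B3LYP-D3(BJ)/def2-SVP in the gas phase, in electronic energy, above the complex of the two partners.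

How far have the two new bonds come at that point? The two forming bonds have made 16% of their change in bond order at the transition state, on average: by that measure (under 40% early, over 60% late) it is early; where it lies on the way, in per cent of the stretch, is another measure. Along the path the bonds change in one stage.

Now C8-C9 and N4-C1 once more: the point at 50% of the stretch of the path in which the bonds change has an electronic energy at B3LYP-D3(BJ)/def2-SVP in the gas phase of 1.4 kcal/mol below the complex of the two partners, with 1.89 Å for C8-C9 (bond order 0.70), 2.14 Å for N4-C1 (0.55). At 50% of that stretch the path is not yet at its end: the energy there lies 98.6 kcal/mol above the minimum at the product end of the path. The step has a reaction energy of -100.0 kcal/mol at B3LYP-D3(BJ)/def2-SVP in the gas phase, in electronic energy, between the minima at the two ends of the path.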